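The forecaster could see the drawn structures and which bonds change; it could see no number from the calculation. The step as drawn is `Fc1cccc([N:8]=[N+:1]=[N-:4])c1.O=C1OC[CH:7]=[CH:3]1>>O=C1OC[C@H:7]2[N:8](c3cccc(F)c3)[N:1]=[N:4][C@@H:3]12`. As drawn, from left to right, this step is a 1,3-dipolar cycloaddition of an azide to an alkene. Partner A is `[N-:4]=[N+:1]=[N:8]c1cccc(F)c1`, which bears N1, N4 and N8, and partner B is `O=C1[CH:3]=[CH:7]CO1`, which bears C3 and C7.

Start with what the drawing gives. In partner A a chain of three nitrogens runs N8, N1, N4, and N8 is the atom attached to the aryl ring, which carries a fluorine in the meta position. N4 is the free end of the chain. Partner B is a five-membered ring holding an ester group, and its carbon-carbon double bond joins C3 and C7. C3 stands directly on the carbonyl carbon, while C7 stands on the ring methylene beside the ring oxygen. Two bonds form: N8-C7 and N4-C3. C7-C3 drops to a single bond, and N8-N1 drops to a single bond as well. The product carries a new five-membered ring of N8, N1, N4, C3 and C7, fused to the old ring along C7-C3, with the aryl ring on N8. The drawing leaves open how far each new bond has got at the transition state, and how high the climb is.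

The forecaster reasoned that the carbonyl drew density out of the double bond. It reasoned that this made C7 the electrophilic end of the alkene. It thought that conjugation with the aryl ring built up density at N8, probably mistakenly, since such conjugation tends to draw density into the ring, and it inferred that N8 was the nucleophilic end of the azide, which is true in any case. The forecaster concluded that the contact of N8 with C7 would dominate. N8-C7 should then be noticeably more advanced at the transition state, with N4-C3 expected to lag at a greater length. The forecaster argued that the azide had to bend and the alkene had to pyramidalize, and it guessed a barrier from that demand, counted from the complex of the two partners. The forecaster judged that the forming bonds would be past their van der Waals separation and short of their final lengths, so it expected a central transition state.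

Now to the optimised saddle point, where N8, N1, N4, C3 and C7 form a ring of five atoms. The calculation locates it with N8-C7 measuring 2.07 Å at the transition state. The forecast of 2.10 Å for N8-C7 turned out 0.03 Å too long, which counts as a hit. The bond at the other end of the azide comes out as N4-C3 measuring 2.13 Å. The forecast of 2.35 Å for N4-C3 turned out 0.22 Å too long. For scale, the calculation also has N8-C7 measuring 1.46 Å at the product end of the path and N4-C3 measuring 1.49 Å.

Lengths are one measure, and the electrons give a second. By bond order is meant the Wiberg bond order in the IAO basis, by charge the IAO charge, at B3LYP-D3(BJ)/def2-SVP. In these terms the saddle point has N8-C7 with a bond order of 0.37 at the transition state and N4-C3 with a bond order of 0.37. The bonds inside the partners stand at N8-N1 with a bond order of 1.36, C7-C3 with a bond order of 1.44 and N4-N1 with a bond order of 2.12. N8-C7 has covered 39% of the way to its product bond order, and N4-C3 has covered 37% of the way to its product bond order. On average the two forming bonds stand at 38% of their change in bond order. The blind forecast that the transition state would be central does not hold: the saddle point is early. As for the course of the step, the path runs in one stage, and along the path N8-C7 and N4-C3 change together.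

That leaves the energy of the step. What follows is electronic energy at ωB97M-V/def2-TZVP on geometries from B3LYP-D3(BJ)/def2-SVP in the gas phase, with each barrier counted from the complex of the two partners, wherever nothing else is named. The orbital levels of the two partners come in here. Partner A has the HOMO of partner A at -6.6 eV at B3LYP-D3(BJ)/def2-SVP and the LUMO of partner A at -1.3 eV at B3LYP-D3(BJ)/def2-SVP. Partner B has the HOMO of partner B at -7.6 eV at B3LYP-D3(BJ)/def2-SVP and the LUMO of partner B at -1.5 eV at B3LYP-D3(BJ)/def2-SVP. The gap from the HOMO of partner B to the LUMO of partner A at B3LYP-D3(BJ)/def2-SVP, 6.3 eV, is larger than the gap from the HOMO of partner A to the LUMO of partner B at B3LYP-D3(BJ)/def2-SVP, 5.1 eV. Over the full path the calculation gives a reaction energy of -18.0 kcal/mol at ωB97M-V/def2-TZVP//B3LYP-D3(BJ)/def2-SVP in the gas phase, in electronic energy, between the minima at the two ends of the path.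

What does the climb cost? Bending each partner into its saddle-point shape is one part of the answer, and the interaction between the bent partners is the other. The 22.6 kcal/mol of electronic energy to distort partner A, the 8.8 kcal/mol of electronic energy to distort partner B and the electronic interaction energy of -17.7 kcal/mol between them add up to the barrier of 13.7 kcal/mol in electronic energy above the separated molecules at B3LYP-D3(BJ)/def2-SVP in the gas phase. For the climb from the complex, the calculation arrives at a barrier of 25.8 kcal/mol at ωB97M-V/def2-TZVP//B3LYP-D3(BJ)/def2-SVP in the gas phase, in electronic energy, above the complex of the two partners. The blind forecast of 21.0 kcal/mol for the barrier in electronic energy above the complex of the two partners at ωB97M-V/def2-TZVP//B3LYP-D3(BJ)/def2-SVP in the gas phase turned out 4.8 kcal/mol too low.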